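Exam question: given the reaction `Fc1ccc([C:7]#[N+:2][CH2-:8])cc1.C[C:9]#[C:4]c1ccco1>>C[C:9]1=[C:4](c2ccco2)[C:7](c2ccc(F)cc2)=[N:2][CH2:8]1`, trace the two new bonds along the path, and state where the transition state lies and how high the barrier is.

Start with the groups on the reacting atoms. In the nitrile ylide `[CH2-:8][N+:2]#[C:7]c1ccc(F)cc1`, C7 carries a benzene ring with a fluorine atom para to it, and C7 is bonded to N2. N2 is bonded to C8, a methylene carbon. As drawn, N2 carries the formal positive charge and C8 the formal negative charge. In the alkyne `C[C:9]#[C:4]c1ccco1`, C4 carries a furan ring, joined through the ring carbon next to the oxygen atom, and C9 carries a methyl group. C4 and C9 are joined by a triple bond, and neither of them bears a hydrogen atom.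

The drawing pairs the ends of the two molecules: C7, with its aryl group, is linked to C4, with its furan ring, and C8, with its two hydrogen atoms, is linked to C9, with its methyl group. Two bonds form, C7-C4 and C8-C9, and none is drawn as breaking. The product `C[C:9]1=[C:4](c2ccco2)[C:7](c2ccc(F)cc2)=[N:2][CH2:8]1` holds a five-membered ring. Read around that ring, the atoms run C4, C7, N2, C8, C9 and back to C4. The aryl group stays on C7, the furan ring on C4 and the methyl group on C9, and C8 is now a ring methylene. C4-C9 is drawn double in the ring, where the alkyne has it triple, and N2-C7 is drawn double, where the nitrile ylide has it triple.

The step drawn here, read from left to right, is a 1,3-dipolar cycloaddition of a nitrile ylide to an alkyne.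

For the energies that come next, energies are given in electronic energy at B3LYP-D3(BJ)/def2-SVP in the gas phase, unless something else is named, and a barrier is counted from the complex of the two partners. For the bonds, the bond orders are of Wiberg's kind, in the IAO basis and the charges are IAO charges.

Take the two contacts that must become bonds, C7-C4 and C8-C9. In the calculation, 24% into the stretch of the path in which the bonds change, the electronic energy at B3LYP-D3(BJ)/def2-SVP in the gas phase stands at 13.0 kcal/mol above the complex of the two partners; C7-C4 is 2.51 Å long (bond order 0.15), C8-C9 is 2.49 Å long (0.19).

Where does the transition state lie? The transition state lies at 27% of the stretch of the path in which the bonds change.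

How high is the barrier? The calculation gives a barrier in electronic energy above the complex of the two partners at B3LYP-D3(BJ)/def2-SVP in the gas phase that comes to 13.1 kcal/mol. Beside it stands a barrier in electronic energy above the complex of the two partners at ωB97M-V/def2-TZVP//B3LYP-D3(BJ)/def2-SVP in the gas phase that comes to 14.1 kcal/mol.

How far have the bond changes come at that saddle point? Judged by how far the bond changes have come at the transition state, 19% on average (under 40% early, over 60% late), the transition state is early; the per cent of the stretch says where it lies on the way, which is another measure. Along the path the bonds change in one stage.

Turn then to C7-C4 and C8-C9 beyond the transition state. 97% into the stretch of the path in which the bonds change, the electronic energy at B3LYP-D3(BJ)/def2-SVP in the gas phase stands at 56.1 kcal/mol below the complex of the two partners; C7-C4 is 1.69 Å long (bond order 0.95), C8-C9 is 1.52 Å long (1.00).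

At 97% of that stretch the path is not yet at its end: the energy there lies 26.1 kcal/mol above the minimum at the product end of the path. The step as a whole has a -82.2 kcal/mol reaction energy in electronic energy between the minima at the two ends of the path at B3LYP-D3(BJ)/def2-SVP in the gas phase.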